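`C[C:4](=O)[NH2:5].C[C:8](O)=[C:3](C)C`

We start on the board with the ring at the saddle point: the reacting atoms C4, N5, C3 and C8 form a ring of four atoms, and the reaction as drawn is `C[C:4](=O)[NH2:5].C[C:8](O)=[C:3](C)C>>C[C:4](=O)[C@@:8](C)(O)[C:3](C)(C)[NH2:5]`. Let us read the left side. C4 carries a methyl group, the carbonyl oxygen and N5. In the partner, C8 carries a hydroxyl group and a methyl group, and a double bond joins it to C3, which carries two methyl groups. Now the right side. C8-C4 forms and C3-N5 forms, C4-N5 breaks, and C8-C3 drops to a single bond. Two bonds form and one breaks, then, all in this one step.

We take the saddle point and the minima on both sides as optimised at B3LYP-D3(BJ)/def2-SVP. Two questions go on the board. How high is this saddle point? And how far does that number differ from level to level on these same structures? Energies are given in electronic energy at B3LYP-D3(BJ)/def2-SVP in the gas phase, unless something else is named, and a barrier is counted from the separated molecules. For the geometry's own level, the calculation gives a 51.5 kcal/mol barrier in electronic energy above the separated molecules at B3LYP-D3(BJ)/def2-SVP in the gas phase.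

Now we hold those structures fixed and ask the first question again. Here we read a 56.8 kcal/mol barrier in electronic energy above the separated molecules at M06-2X/def2-TZVP//B3LYP-D3(BJ)/def2-SVP in the gas phase. Against our starting level, in electronic energy in the gas phase, the change from B3LYP-D3(BJ)/def2-SVP to M06-2X/def2-TZVP//B3LYP-D3(BJ)/def2-SVP raises the barrier, counted from the separated molecules, by 5.3 kcal/mol.

Next on the board come the same structures once more. This time the answer is a 55.1 kcal/mol barrier in electronic energy above the separated molecules at ωB97M-V/def2-TZVP//B3LYP-D3(BJ)/def2-SVP in the gas phase. Against the same starting level, in electronic energy in the gas phase, the change from B3LYP-D3(BJ)/def2-SVP to ωB97M-V/def2-TZVP//B3LYP-D3(BJ)/def2-SVP raises the barrier, counted from the separated molecules, by 3.7 kcal/mol.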